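Which groups sit at the reacting atoms? The drawn reaction carries them all: `C/[N+:5]([CH2-:2])=[CH:7]\C#N.C[C:8]#[C:3]CO>>C[N:5]1[CH2:2][C:3](CO)=[C:8](C)[C@@H:7]1C#N`.

As drawn, from left to right, this step is a 1,3-dipolar cycloaddition of an azomethine ylide to an alkyne.

What is the first molecule? The azomethine ylide `C/[N+:5]([CH2-:2])=[CH:7]\C#N` is a chain of C2, N5 and C7. N5 stands between the two carbons, bears a methyl group and carries the formal positive charge. C2 is a methylene end with two hydrogens and the formal negative charge. C7 bears one hydrogen and the cyano group, and a drawn double bond joins it to N5.

What does the second molecule bring? The alkyne `C[C:8]#[C:3]CO` has its triple bond between C8 and C3, inside the chain. C8 bears a methyl group, and C3 bears a hydroxymethyl group. Neither alkyne carbon bears a hydrogen.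

Which atoms pair up? Two bonds form. C7-C8 forms between the cyano-bearing carbon of the ylide and the methyl-bearing carbon of the alkyne. C2-C3 forms between the methylene end and the carbon with the hydroxymethyl group. C8-C3, a triple bond in the alkyne, stands as a double bond in the product, and N5-C7, drawn double in the ylide, stands as a single bond.

What is new in the product? The molecule `C[C:8]1=[C:3](CO)[CH2:2][N:5](C)[C@H:7]1C#N` holds a five-membered ring closed by these two bonds, with N5 as its one heteroatom and C8-C3 as its one double bond. The formal charges of the ylide are gone. C7 is a stereocentre, drawn with one configuration, and bears its hydrogen and the cyano group.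

Both barriers are electronic energies in the gas phase, counted from the complex of the two partners, on geometries from B3LYP-D3(BJ)/def2-SVP. The two molecules first bind to a complex that lies 7.4 kcal/mol below them at B3LYP-D3(BJ)/def2-SVP; from the separated molecules the saddle point stands at 0.0 kcal/mol: the barriers here count from the complex, where the climb starts. The depth of the complex is no sharp number here: in a double-zeta basis close partners borrow each other's basis functions, and that lowers both the complex and the transition state by a few kcal/mol against the separated molecules.

At B3LYP-D3(BJ)/def2-SVP this step's barrier is 7.4 kcal/mol, at B3LYP-D3(BJ)/def2-TZVP 8.4 kcal/mol: a move by +1.0 kcal/mol. Over 137 steps of the class, computed alike, that change has a median of +0.9 kcal/mol; its middle eight tenths run from +0.2 kcal/mol to +1.4 kcal/mol: this step lies inside that span. What to allow for on a next step of this class computed alike: 0.7 kcal/mol around the barrier at B3LYP-D3(BJ)/def2-SVP with the class's median added, as in eight of ten or more of these steps. For this step the sum is 8.3 kcal/mol and the barrier at B3LYP-D3(BJ)/def2-TZVP 8.4 kcal/mol: 0.1 kcal/mol apart, within the allowance; with nothing added the two barriers lie 1.0 kcal/mol apart; this step is itself among the 137 steps counted.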